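Could you take me through what happens, bond by bond, when this sulfine adds to the alkene, and tell me how high the barrier is?

Let us stand at the reactant end of the path, where every bond is still as drawn, and read the whole reaction from there: `CC(C)/[C:2](C)=[S+:7]/[O-:6].COC(=O)[CH:9]=[CH2:3]>>COC(=O)[C@H:9]1[O:6][S:7][C@@:2](C)(C(C)C)[CH2:3]1`. As drawn, from left to right, this step is a 1,3-dipolar cycloaddition of a sulfine (a thiocarbonyl oxide) to an alkene.

Take the partners in turn. The sulfine is `CC(C)/[C:2](C)=[S+:7]/[O-:6]`. Its carbon C2 carries a methyl group and an isopropyl group and is doubly bonded to S7. S7 carries the formal positive charge and is singly bonded to O6, which carries the formal negative charge. That gives a chain of three atoms, C2, S7 and O6, and the two ends of this chain are C2 and O6. The alkene is `COC(=O)[CH:9]=[CH2:3]`. C9 bears the ester group, C3 is the methylene end, and a double bond joins the two.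

Now read the other side of the arrow, `COC(=O)[C@H:9]1[O:6][S:7][C@@:2](C)(C(C)C)[CH2:3]1`. Walk around its ring: C9, O6, S7, C2, C3 and back to C9, which makes a ring of five atoms. C2 now holds its methyl group, its isopropyl group, S7 and C3, all by single bonds. Comparing the two sides tells us what has to happen. C2-C3 forms, joining the carbon of the sulfine to the methylene end. O6-C9 forms, joining the oxygen of the sulfine to the carbon that bears the ester group. C2-S7 drops to a single bond, and C3-C9 drops to a single bond. The formal charges on S7 and O6 are gone from the drawing.

To walk along the path we need a scale for energies and for bonds. What follows is electronic energy at B3LYP-D3(BJ)/def2-SVP in the gas phase wherever nothing else is named, with each barrier counted from the complex of the two partners. By bond order is meant the Wiberg bond order in the IAO basis.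

With that in hand, three things are open. Where on the path does the transition state lie? How high is it? And do C2-C3 and O6-C9 change together or one after the other?

Start with the place. The transition state comes at 45% of the stretch of the path in which the bonds change. Stop at that saddle point and look at the two new bonds, each with its length and its bond order. 45% into the stretch of the path in which the bonds change, the electronic energy at B3LYP-D3(BJ)/def2-SVP in the gas phase stands at 17.6 kcal/mol above the complex of the two partners; C2-C3 is 2.06 Å long (bond order 0.49), O6-C9 is 2.29 Å long (0.26).

Now the height of the climb. The barrier at the level of the geometry comes out as a barrier in electronic energy above the complex of the two partners at B3LYP-D3(BJ)/def2-SVP in the gas phase that comes to 17.6 kcal/mol. Right beside it stands a barrier in electronic energy above the complex of the two partners at ωB97M-V/def2-TZVP//B3LYP-D3(BJ)/def2-SVP in the gas phase that comes to 24.5 kcal/mol. In the calculation the shape of this transition state is endo, with the ester carbonyl group s-cis to the C3-C9 double bond and the reacting atoms in a ring of five. And where does it stand in terms of bond change? Judged by how far the bond changes have come, the transition state is early.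

That leaves the two new bonds and their timing. Along the path the bonds change in one stage, and along the path C2-C3 changes before O6-C9. Each of the two can be timed along the stretch. C2-C3 reaches half of its change at 45% of the stretch of the path in which the bonds change, and O6-C9 reaches half of its change at 66% of that stretch.

Now look again at C2-C3 and O6-C9, this time at the close of the stretch in which the bonds change. 100% into the stretch of the path in which the bonds change, the electronic energy at B3LYP-D3(BJ)/def2-SVP in the gas phase stands at 17.1 kcal/mol below the complex of the two partners; C2-C3 is 1.57 Å long (bond order 0.97), O6-C9 is 1.54 Å long (0.88). The point at 100% of that stretch is not the path's end: its energy stands 8.8 kcal/mol above the minimum at the product end of the path. The calculation gives a reaction energy of -25.9 kcal/mol in electronic energy between the minima at the two ends of the path at B3LYP-D3(BJ)/def2-SVP in the gas phase. The def2-SVP basis is too small for the bonds of oxidised sulfur. B3LYP-D3(BJ)/def2-SVP puts this step's reaction energy too low: on the same geometries ωB97M-V/def2-TZVP gives -23.0 kcal/mol.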